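A: The forecaster saw the two drawn structures, the list of bonds that change, the level and the medium. It saw no number. The reactant is `CC(C)[N+:4](O)([O-:1])[CH2:2]C`, the product `CC(C)[N:4](O)[O:1][CH2:2]C`.

B: What can be read off the drawings alone?

A: In the reactant N4 bears a formal positive charge and four substituents: an isopropyl group, a hydroxyl group, the oxide oxygen O1 with its formal negative charge, and the ethyl group through C2. In the product the formal charges are gone, and C2 is bonded to O1. C2-O1 forms. C2-N4 breaks. N4, O1 and C2 are the reacting atoms, so the transition state holds a ring of three atoms.

B: How did the forecaster reason toward a barrier?

A: The forecaster pictured C2 bridged between N4 and O1 with some cationic character. It reasoned that such a shift should cost much because the orbital on the migrating carbon would overlap poorly with both ends at once. The forecaster thought the hydroxyl group on nitrogen would ease the shift somewhat. It reasoned that a primary migrating carbon would support the cationic character only weakly.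

B: And the look of the transition state?

A: The forecaster assumed that the product would lie much below the reactant, since the charge separation would be relieved. The forecaster concluded that the transition state should therefore be early. It expected the breaking bond to be stretched and the forming bond only begun, and it expected the breaking one to be the slightly shorter of the two.

B: Then the geometry at the saddle point.

A: The calculation gives 1.98 Å for C2-O1 and 1.94 Å for C2-N4 at the transition state.

B: Lengths say nothing directly on how far each bond has changed. What is meant by the other measures?

A: A definition is needed: by bond order is meant the Wiberg bond order in the IAO basis, by charge the IAO charge, at B3LYP-D3(BJ)/def2-SVP on the data set's geometries. The calculation gives a C2-O1 bond order of 0.35 at the transition state and a C2-N4 bond order of 0.41. On how far each has come: C2-O1 stands at 33% of its change in bond order, and C2-N4 stands at 56% of its change in bond order. On the two as a pair: on average the two forming and breaking bonds stand at 44% of their change in bond order.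

B: And the cationic carbon, what do the charges show?

A: The calculation gives C2 with a charge of 0.01 e, N4 with a charge of 0.17 e and O1 with a charge of -0.58 e.

B: Now the energies. What is the convention?

A: It is this: unless something else is named, an energy here is an electronic energy at B3LYP-D3/TZVP in the gas phase, and a barrier is counted from the reactant as the data set optimised it on its own. Bond orders and charges are ours, at B3LYP-D3(BJ)/def2-SVP on the geometries of the RGD1 data set; the energies are that set's own, at B3LYP-D3/TZVP; the set assigned the saddle point to this reaction with a trained classifier, and it reports no path followed from it at a DFT level.

B: How high is the climb?

A: The calculation gives a barrier of 63.9 kcal/mol in electronic energy at B3LYP-D3/TZVP in the gas phase (above the reactant as the data set optimised it on its own).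

B: And the two sides against each other?

A: The calculation gives a -2.5 kcal/mol reaction energy in electronic energy at B3LYP-D3/TZVP in the gas phase (between the molecules of the two sides, each as the data set optimised it on its own). For the back reaction it gives a reverse barrier of 66.4 kcal/mol in electronic energy at B3LYP-D3/TZVP in the gas phase (above the product as the data set optimised it on its own). At this level the product lies less far below the reactant than the forecaster assumed.

B: Then item by item. The forming bond?

A: On C2-O1: the blind forecast of 2.05 Å for C2-O1 at the transition state came out 0.07 Å too long, which counts as a hit.

B: The breaking bond?

A: On C2-N4: the forecast of 1.95 Å for C2-N4 came out 0.01 Å too long, which counts as a hit.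

B: The position of the transition state?

A: On that: the blind forecast that the transition state would be early does not hold: this is a central transition state.

B: And the barrier?

A: On the barrier: the blind forecast of 35.0 kcal/mol for the barrier in electronic energy at B3LYP-D3/TZVP in the gas phase (above the reactant as the data set optimised it on its own) came out 28.9 kcal/mol too low.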